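On the left of `CCC[C:2]#[N+:8][S-:4].COC(=O)O[CH:3]=[CH2:9]>>CCC[C:2]1=[N:8][S:4][C@@H:3](OC(=O)OC)[CH2:9]1`, a propyl chain sits on C2, and C2 is triply bonded to N8. N8 carries the formal plus charge and holds S4, which carries the formal minus charge. In the alkene, C3 carries the oxygen of the methyl carbonate group, and C9 is a bare methylene end. On the right, C2 is joined to C9 and S4 to C3, which closes a five-membered ring of C2, N8, S4, C3 and C9. The carbonate group stays on C3 and the propyl chain stays on C2. Two bonds form, C2-C9 and S4-C3. C9-C3 drops to a single bond, and C2-N8 is drawn as a double bond in the product.

As drawn, from left to right, this step is a 1,3-dipolar cycloaddition of a nitrile sulfide to an alkene.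

The saddle point and the minima on both sides were optimised at B3LYP-D3(BJ)/def2-SVP, and every other level here is a single point on those geometries. How high is the barrier at the geometry's own level, what is the reaction energy there, and how far do the two numbers differ from level to level? What follows is electronic energy at B3LYP-D3(BJ)/def2-SVP in the gas phase wherever nothing else is named, with each barrier counted from the separated molecules.

Going from the two partners to the ring, the step shows a barrier in electronic energy above the separated molecules at B3LYP-D3(BJ)/def2-SVP in the gas phase that comes to 4.2 kcal/mol. The ring product comes with a -45.6 kcal/mol reaction energy in electronic energy between the separate, relaxed molecules of the two sides at B3LYP-D3(BJ)/def2-SVP in the gas phase.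

Now keep the functional of the geometry's level and change the basis set alone. That single point shows a barrier in electronic energy above the separated molecules at B3LYP-D3(BJ)/def2-TZVP//B3LYP-D3(BJ)/def2-SVP in the gas phase that comes to 8.2 kcal/mol. For the ring product it has a -42.2 kcal/mol reaction energy in electronic energy between the separate, relaxed molecules of the two sides at B3LYP-D3(BJ)/def2-TZVP//B3LYP-D3(BJ)/def2-SVP in the gas phase. What does this change of basis set do to the barrier? Going from B3LYP-D3(BJ)/def2-SVP to B3LYP-D3(BJ)/def2-TZVP//B3LYP-D3(BJ)/def2-SVP, in electronic energy in the gas phase, raises the barrier, counted from the separated molecules, by 3.9 kcal/mol.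

Next, change the functional and go back to the basis set of the geometry's level. The saddle point now comes with a barrier in electronic energy above the separated molecules at ωB97X-D/def2-SVP//B3LYP-D3(BJ)/def2-SVP in the gas phase that comes to 8.7 kcal/mol. The two sides of the step show a -51.3 kcal/mol reaction energy in electronic energy between the separate, relaxed molecules of the two sides at ωB97X-D/def2-SVP//B3LYP-D3(BJ)/def2-SVP in the gas phase. How does that barrier stand against the starting one? Going from B3LYP-D3(BJ)/def2-SVP to ωB97X-D/def2-SVP//B3LYP-D3(BJ)/def2-SVP, in electronic energy in the gas phase, raises the barrier, counted from the separated molecules, by 4.4 kcal/mol.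

Two further single points use this second functional, each with a different basis set. The basis set of the first single point returns now, and the saddle point has a barrier in electronic energy above the separated molecules at ωB97X-D/def2-TZVP//B3LYP-D3(BJ)/def2-SVP in the gas phase that comes to 12.4 kcal/mol. The ring product comes with a -48.7 kcal/mol reaction energy in electronic energy between the separate, relaxed molecules of the two sides at ωB97X-D/def2-TZVP//B3LYP-D3(BJ)/def2-SVP in the gas phase. And against the starting level? Going from B3LYP-D3(BJ)/def2-SVP to ωB97X-D/def2-TZVP//B3LYP-D3(BJ)/def2-SVP, in electronic energy in the gas phase, raises the barrier, counted from the separated molecules, by 8.2 kcal/mol.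

The last basis set gives the saddle point a barrier in electronic energy above the separated molecules at ωB97X-D/6-311+G(d,p)//B3LYP-D3(BJ)/def2-SVP in the gas phase that comes to 11.2 kcal/mol. For the two sides of the step it gives a -49.5 kcal/mol reaction energy in electronic energy between the separate, relaxed molecules of the two sides at ωB97X-D/6-311+G(d,p)//B3LYP-D3(BJ)/def2-SVP in the gas phase. One comparison remains, with the level where the geometry was found. Going from B3LYP-D3(BJ)/def2-SVP to ωB97X-D/6-311+G(d,p)//B3LYP-D3(BJ)/def2-SVP, in electronic energy in the gas phase, raises the barrier, counted from the separated molecules, by 7.0 kcal/mol.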